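In `OCC[C:6](=[O:3])[CH2:9][OH:4]>>OCC[C@H:6]([OH:3])[CH:9]=[O:4]`, the bonds to be made are C6-H9 and O3-H4, and the bonds to be broken are C9-H9 and O4-H4. The class of this step gathers steps that start from one molecule, drawn from two public data sets and recomputed alike, in each of which, as here, a carbon-hydrogen bond forms, a hydrogen-oxygen bond forms, a carbon-hydrogen bond breaks, a hydrogen-oxygen bond breaks, a carbon-oxygen single bond becomes a double bond and a carbon-oxygen double bond becomes a single bond. The class takes in which changing bonds share an atom and leaves out all else in a structure; in size the members go up to 10 non-hydrogen atoms. The reactant is an unbranched chain of four carbons that carries oxygen at three of them. C6 is the ketone carbon, double-bonded to O3 and joined to C9 on one side and to a two-carbon arm ending in a hydroxyl group on the other. C6 bears no hydrogen in the reactant. C9 is a methylene carbon: it bears H9, a second hydrogen and the hydroxyl oxygen O4, and O4 bears H4. H9 passes between the two carbons and H4 between the two oxygens. At the saddle point the reacting atoms form a ring of six atoms: C6, O3, H4, O4, C9 and H9. C9-O4 rises to a double bond, and C6-O3 drops to a single bond. The product is an aldehyde: C9 is now the carbonyl carbon, bearing O4 and one hydrogen, while C6 has become a stereocentre that bears the former H9, the new hydroxyl group of O3 and the former H4, C9 and the two-carbon arm. On geometries from B3LYP-D3(BJ)/def2-SVP throughout: electronic energies in the gas phase, with barriers from the minimum at the reactant end of the path. The barrier of this step: 43.8 kcal/mol at B3LYP-D3(BJ)/def2-SVP; 45.7 kcal/mol at ωB97M-V/def2-TZVP; the move, +1.9 kcal/mol. In its class, 80 steps computed alike, the same change comes to +3.2 kcal/mol in the median and to between +1.9 kcal/mol and +5.4 kcal/mol in eight of ten: this step lies at the lower edge of that span. For a next step computed alike expect the barrier at ωB97M-V/def2-TZVP within 2.2 kcal/mol of its barrier at B3LYP-D3(BJ)/def2-SVP plus the class's median: eight of ten or more of the counted steps lay inside. Taken as it is, this step's barrier at B3LYP-D3(BJ)/def2-SVP misses the one at ωB97M-V/def2-TZVP by 1.9 kcal/mol; adding the median gives 47.0 kcal/mol and leaves 1.3 kcal/mol: within the allowance. This step is itself among the 80 steps counted.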